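Start with the groups on the reacting atoms in `[F:8][C:2][F:3].CC(C)(c1ccc(Br)cc1)[C:7]#[CH:6]>>CC(C)(c1ccc(Br)cc1)[C:7]1=[CH:6][C@:2]1([F:8])[F:3]`. As drawn, from left to right, this step is an addition of a singlet carbene to an alkyne (a cyclopropene forms). What is the molecule on the left with only three atoms? It is the carbene `[F:8][C:2][F:3]`: C2 carries F8 and F3 and has no other neighbour. And its partner? That is the alkyne `[CH:6]#[C:7]C(C)(C)c1ccc(Br)cc1`, whose triple bond joins C6 and C7 at the end of the chain. C6 bears one hydrogen. C7 bears a carbon with two methyl groups and a benzene ring on it, and you will find a bromine atom on that ring, para to the point of attachment. That carbon next to C7 holds no hydrogen, and you can see that the two ends of the alkyne differ: one carries the whole side chain, the other only a hydrogen. Now the right side, `CC(C)([C:7]1=[CH:6][C:2]1([F:8])[F:3])c1ccc(Br)cc1`. You can count three members in its new ring, all of them carbon. How many atoms does that ring take from each partner? One from the carbene, two from the alkyne. Which bonds are new? C2-C6 forms and C2-C7 forms, so the carbene carbon is now bonded to both alkyne carbons and has four neighbours. Which bonds are gone? None, as drawn: you see C6-C7 as a triple bond on the left and as a double bond on the right, inside the ring. All energies are electronic energies in the gas phase; by reaction energy is meant the difference between the separate, relaxed molecules of the two sides; the two levels differ in how the energy is computed, not in the structures: the geometries are those of B3LYP-D3(BJ)/def2-SVP. At M06-2X/def2-TZVP this step's reaction energy is -54.2 kcal/mol; at ωB97M-V/def2-TZVP it is -50.8 kcal/mol: a shift of +3.4 kcal/mol. Within the class, over 239 counted steps, the median shift is +2.7 kcal/mol and eight of ten fall between +1.9 kcal/mol and +3.4 kcal/mol; this step is among those counted and lies at the upper end of that span. With a further step of this class in hand, the reaction energy at ωB97M-V/def2-TZVP is estimated as the one at M06-2X/def2-TZVP plus 2.7 kcal/mol, allowing 0.8 kcal/mol (how far that span reaches from its median); such a margin covers the move from one level to the other and says nothing of the error left at the second. On this step: -54.2 kcal/mol plus 2.7 kcal/mol gives -51.5 kcal/mol; at ωB97M-V/def2-TZVP the calculation gives -50.8 kcal/mol; the difference, 0.7 kcal/mol, is inside the margin.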